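`C[c:1]1[n:10][n:6][cH:9][n:7][n:11]1.C[C:3](C=O)=[CH2:4]>>C[C@:1]12[N:10]=[N:6][C@H:9]([N:7]=[N:11]1)[CH2:4][C@:3]2(C)C=O`

`C[c:1]1[n:10][n:6][cH:9][n:7][n:11]1.C[C:3](C)=[CH2:4]>>C[C@:1]12[N:10]=[N:6][C@H:9]([N:7]=[N:11]1)[CH2:4][C:3]2(C)C`

Taken from left to right as drawn, each of the two reactions is a Diels-Alder reaction of an azine with an alkene or allene.

Same in both reactions: the left-hand side has the azine, a ring of six atoms running C1, N10, N6, C9, N7, N11, with a methyl group on C1 and a hydrogen on C9. Beside it stands an alkene with the double bond C3-C4, where C4 is a methylene end and C3 carries a methyl group. The right-hand side is one molecule, a bicycle with C1 and C9 as bridgeheads and three two-atom bridges between them: N10-N6, N11-N7 and C3-C4. New on that side are two bonds, C1-C3 and C9-C4. Nothing is cut apart outright; the old bonds change in order. C3-C4 drops to a single bond. C1-N10, C1-N11, N6-C9 and N7-C9 drop to single bonds, and N10-N6 and N11-N7 rise to double bonds. The changed group is the second substituent on C3: a formyl group in the formyl member, a methyl group in the methyl member. On the left-hand side it sits on C3, an alkene carbon. On the right-hand side it sits on the same atom, now a ring carbon bonded to C1 and C4. Either way, it stands directly on an atom whose bonds change.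

Structures are not part of the comparison: reactants and products are the gas-phase ones in both media; the reaction energies compared are electronic ones, from the single level B3LYP-D3(BJ)/def2-SVP; lower means further towards the negative; at 1.0 kcal/mol or less apart, two reaction energies are too close to call; a reaction energy is, for both members, the difference between the separate, relaxed molecules of the two sides, left-hand side subtracted from right-hand side.

In the gas phase the formyl member shows a reaction energy of -15.5 kcal/mol, the methyl member one of -19.8 kcal/mol; the difference comes to 4.3 kcal/mol, and the lower value belongs to the methyl member.

For the reaction energy in a conductor-like polarizable continuum model of acetonitrile the calculation returns -14.1 kcal/mol for the formyl member and -19.3 kcal/mol for the methyl member: the methyl member is lower in reaction energy by 5.2 kcal/mol.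

The difference, the methyl member's reaction energy less the formyl member's, is what a formal exchange would cost or give: the methyl member's reaction forwards together with the formyl member's backwards.

As the medium changes, the formyl member's reaction energy shifts by +1.4 kcal/mol, the methyl member's by +0.5 kcal/mol; with its sign, the difference is -4.3 kcal/mol before and -5.2 kcal/mol after the change, 0.9 kcal/mol apart.

Within the class (319 counted pairs from 277 reactions), by size, reaction energies shift by 1.5 kcal/mol in the median and differences change by 0.7 kcal/mol; eight in ten differences change by no more than 1.3 kcal/mol; 233 pairs can be ranked in the gas phase, and in the conductor-like model of acetonitrile the ranking is unchanged in 207, reversed in none and lost, as too close, in 26; the pairs counted for the class include this pair.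

If a pair is a new one of this class, take the difference in the conductor-like model of acetonitrile to be its value in the gas phase: within 1.3 kcal/mol of that value eight times out of ten; of the 233 ranked pairs the ranking survives in 207; one reaction energy alone shifts by 1.5 kcal/mol in the median, at least double the 0.7 kcal/mol of a difference; whether the continuum model is right in itself, these counts do not say.

In this pair the difference changes by 0.9 kcal/mol, within the rule's 1.3 kcal/mol; the ranking is the same both times: the methyl member lies lower in the gas phase and in the conductor-like model of acetonitrile.

How often such an estimate holds was counted on some computed cases of the class; for further cases it may hold less often.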